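One change only: the alkyne carries a different group. The trifluoromethyl member starts from `C#CCC(F)(F)F`, the ethoxy member from `C#CCOCC`, and both meet the same partner, `C#[N+][N-]c1ccccc1`. With labels on the reacting atoms, the two reactions are `c1ccc([N-:1][N+:2]#[CH:4])cc1.FC(F)(F)C[C:6]#[CH:7]>>FC(F)(F)C[c:6]1[n:1](-c2ccccc2)[n:2][cH:4][cH:7]1` and `c1ccc([N-:1][N+:2]#[CH:4])cc1.CCOC[C:6]#[CH:7]>>CCOC[c:6]1[n:1](-c2ccccc2)[n:2][cH:4][cH:7]1`.

Reading the partner: C4 carries one hydrogen and is bonded to N2, and N2 is bonded to N1. N1 holds the phenyl ring and a formal negative charge, N2 a formal positive one. Reading the alkyne: C7 is the end carbon with its hydrogen, and C6 holds a methylene carbon. Two bonds form, C4-C7 and N1-C6, and a ring of five atoms closes: N1, N2, C4, C7, C6. The phenyl ring stays on N1, and the chain stays on C6.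

Where does the change sit? The methylene carbon is next to a reacting atom, and the varied group sits one atom out from there. It stands on no atom that gains a bond.

Open points for later: does this swap touch the barrier at all, and in which direction? What happens at the transition state, and where does the step end?

The energies need a convention: unless something else is named, barriers are counted from the separated molecules and given in electronic energy, in the gas phase, at ωB97M-V/def2-TZVP//B3LYP-D3(BJ)/def2-SVP. In the calculation, the alkyne with the trifluoromethyl group comes to a barrier for the trifluoromethyl member of 6.6 kcal/mol in electronic energy above the separated molecules at ωB97M-V/def2-TZVP//B3LYP-D3(BJ)/def2-SVP in the gas phase. The alkyne with the ethoxy group comes to a barrier for the ethoxy member of 7.6 kcal/mol in electronic energy above the separated molecules at ωB97M-V/def2-TZVP//B3LYP-D3(BJ)/def2-SVP in the gas phase. Side by side, the barrier in electronic energy above the separated molecules at ωB97M-V/def2-TZVP//B3LYP-D3(BJ)/def2-SVP in the gas phase of the ethoxy member lies 1.1 kcal/mol above that of the trifluoromethyl member.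

Now the saddle points, where the reacting atoms form a ring of five atoms in each member. A note on terms: by bond order is meant the Wiberg bond order in the IAO basis, at B3LYP-D3(BJ)/def2-SVP. The methylene carbon with the varied group stands on C6. The bond to ask about next is N1-C6: how long is it at the transition state, and how much of its change in bond order has it made? Then C4-C7, at the other alkyne carbon, with the same pair of questions. For both bonds, the two members are about the same in the C4-C7 distance, the N1-C6 distance, the share of its change in bond order that C4-C7 has made and the share of its change in bond order that N1-C6 has made, all at the transition state.

And the place on the path? Here the transition state is early in both members.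

Where does each step end? Both products hold the same ring and differ in the group on the chain at C6. For the two ends, the reaction energy in electronic energy between the separate, relaxed molecules of the two sides at ωB97M-V/def2-TZVP//B3LYP-D3(BJ)/def2-SVP in the gas phase for the ethoxy member, -112.2 kcal/mol, is lower than that for the trifluoromethyl member, -110.9 kcal/mol.

Does the gap between the members hang on the method? For comparison, the barrier in electronic energy above the separated molecules at B3LYP-D3(BJ)/def2-SVP in the gas phase for the trifluoromethyl member, 3.0 kcal/mol, and that for the ethoxy member, 3.8 kcal/mol, are about the same.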